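Which groups sit on or next to the reacting atoms? The reaction as drawn is `COC(=O)[C:9]1=[CH:5][C@H:1]2[C@H](C)[C@@H](CO)[C@@H:3]1[O:7][C:2]2=O>>COC(=O)[C:9]1=[CH:3][C@H](CO)[C@@H](C)[CH:1]=[CH:5]1.O=[C:2]=[O:7]`.

The step drawn here, read from left to right, is a retro-Diels-Alder loss of carbon dioxide from the bicyclic adduct of a 2-pyrone and an alkene.

What surrounds the carbons that lose their bonds? The carbocycle of `COC(=O)[C:9]1=[CH:5][C@@H:1]2[C:2](=O)[O:7][C@H:3]1[C@H](CO)[C@H]2C` has six members. C1 and C3 are its two bridgehead carbons, and each bears one hydrogen. The ring carbon next to C1 carries a methyl group, the ring carbon next to C3 carries a hydroxymethyl group, and these two neighbours are bonded to each other.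

What lies on the other side of the ring? C3 is bonded to C9, which bears the methyl ester group. C9 is drawn double to C5, a carbon with one hydrogen, and C5 is bonded to C1.

What links the two bridgeheads across the ring? A lactone bridge of two atoms does. C1 is bonded to the carbonyl carbon C2, C2 is bonded to O7, and O7 is bonded to C3. C2 also carries a doubly bonded oxygen.

Which bonds change? Two bonds break, C1-C2 and C3-O7, and the lactone bridge is gone. In the ring of `COC(=O)[C:9]1=[CH:3][C@H](CO)[C@@H](C)[CH:1]=[CH:5]1`, C1-C5 rises to a double bond, C9-C3 rises to a double bond, and C5-C9 drops to a single bond. That ring is now a cyclohexadiene, with one hydrogen on each of C1, C5 and C3 and the ester group on C9. O7-C2 rises to a double bond in `O=C=O`.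

Both barriers start from the reactant at its lowest located minimum; B3LYP-D3(BJ)/def2-SVP, gas phase, is the level of geometries, harmonic frequencies and energies alike; in this class one molecule passes through the saddle point. No vibration is ever at rest; what all of them keep at absolute zero is the zero-point energy, and its change enters the barrier. In electronic energy the barrier is 33.4 kcal/mol, with zero-point energy 30.9 kcal/mol: this step's correction comes to -2.5 kcal/mol. Four in five corrections among 413 counted steps of this class fall between -2.7 kcal/mol and -2.4 kcal/mol; the median is -2.6 kcal/mol; the step told here lies inside that range. An estimate for a further step of the class: its electronic barrier with 2.6 kcal/mol taken off, give or take 0.2 kcal/mol; at least four counted steps in five bear that out. The rule's answer for this step is 30.8 kcal/mol, the calculated barrier 30.9 kcal/mol; they part by 0.1 kcal/mol: inside the margin.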